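What actually sits on the atoms that react? Start from the drawing: `FC(F)(F)c1cccc([C:9]([CH:5]=[C:8]=[O:7])=[O:6])c1.CO[C:3]#[CH:1]>>CO[c:3]1[o:6][c:9](-c2cccc(C(F)(F)F)c2)[cH:5][c:8](=[O:7])[cH:1]1`. On the left, C9 carries the aryl ring, with its trifluoromethyl group in the meta position, and the carbonyl oxygen O6. Next to C9 stands C5, which bears one hydrogen, and C5 is joined to the ketene carbon C8 with its oxygen O7. In the alkyne, C3 bears the methoxy group and C1 bears a hydrogen.

What must change? O6-C3 forms and C8-C1 forms: two new bonds, and a ring of six atoms closes, made up of O6, C9, C5, C8, C1 and C3. Reading the product, C9-C5 rises to a double bond, O6-C9 drops to a single bond, C5-C8 drops to a single bond and C1-C3 drops from a triple to a double bond. The aryl ring stays on C9 and the methoxy group stays on C3. The step drawn here, read from left to right, is a [4+2] cycloaddition of an alpha-oxoketene with an alkyne to a 4H-pyran-4-one.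

A sceptic stops here and asks what the structures leave open. How high is the barrier of this step? How far does that number differ from one level to another? And what is the reaction energy? The geometries come first: the saddle point and the minima on both sides were optimised at B3LYP-D3(BJ)/def2-SVP, and every other level here is a single point on those geometries. Unless something else is named, an energy here is an electronic energy at B3LYP-D3(BJ)/def2-SVP in the gas phase, and a barrier is counted from the separated molecules.

Take the other levels one by one, and ask first for the shift alone. What does M06-2X/def2-TZVP do to the barrier? Set against B3LYP-D3(BJ)/def2-SVP, M06-2X/def2-TZVP//B3LYP-D3(BJ)/def2-SVP raises the barrier, counted from the separated molecules, by 7.1 kcal/mol, both in electronic energy in the gas phase. And PBE0-D3(BJ)/def2-SVP? Set against B3LYP-D3(BJ)/def2-SVP, PBE0-D3(BJ)/def2-SVP//B3LYP-D3(BJ)/def2-SVP moves the barrier, counted from the separated molecules, by 0.2 kcal/mol, which counts as about the same, both in electronic energy in the gas phase.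

A shift leaves the height itself open, and the height is what anyone handed a barrier has to ask for. In the calculation, keeping the structures of the saddle point and of the minima on both sides as B3LYP-D3(BJ)/def2-SVP gave them, the barrier in electronic energy above the separated molecules in the gas phase is 2.5 kcal/mol at B3LYP-D3(BJ)/def2-SVP, 9.6 kcal/mol at M06-2X/def2-TZVP and 2.3 kcal/mol at PBE0-D3(BJ)/def2-SVP.

There remains the other end of the path: what separates the relaxed molecules of the two sides? The geometry's own level brings a reaction energy of -74.3 kcal/mol in electronic energy between the separate, relaxed molecules of the two sides at B3LYP-D3(BJ)/def2-SVP in the gas phase. For the first of the single-point levels, the calculation has a reaction energy of -68.5 kcal/mol in electronic energy between the separate, relaxed molecules of the two sides at M06-2X/def2-TZVP//B3LYP-D3(BJ)/def2-SVP in the gas phase. The second of them comes to a reaction energy of -81.9 kcal/mol in electronic energy between the separate, relaxed molecules of the two sides at PBE0-D3(BJ)/def2-SVP//B3LYP-D3(BJ)/def2-SVP in the gas phase.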